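What happens to this diazo cycloaddition when the methyl group on the diazo carbon is replaced by a phenyl group?

Start with what the drawings show. The methyl member is `C[CH:1]=[N+:8]=[N-:5].CS[C:6]#[C:9]C>>CS[C:6]1=[C:9](C)[C@@H:1](C)[N:8]=[N:5]1`. The phenyl member starts from `[N-:5]=[N+:8]=[CH:1]c1ccccc1`, and its partner is again the alkyne `C[C:9]#[C:6]SC`. The group that varies sits directly on C1, an atom that gains a bond: C1-C9 forms. On the alkyne, C9 carries a methyl group and C6 carries the methylthio group. The end nitrogen N5 joins C6, and N5-C6 forms in the same step. As drawn, C1-N8 drops to a single bond, and C9-C6 ends as a double bond. The product has a ring of five atoms.

The forecaster reasoned that a methyl group on C1 would push electron density into the diazo unit. It expected a dipole with no delocalization to lose little energy on bending toward the transition state. The forecaster expected the phenyl ring to conjugate with the diazo unit in the starting molecule, which would make that molecule less eager to react. It reasoned that the ring would have to partly decouple on the way to the transition state and that this would cost distortion energy. The forecaster expected the methyl member to have the lower barrier and guessed a size for the gap.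

What follows is electronic energy at ωB97M-V/def2-TZVP on geometries from B3LYP-D3(BJ)/def2-SVP in the gas phase, with each barrier counted from the separated molecules, wherever nothing else is named. On the order of the two members, the blind forecast that the methyl member would have the lower barrier holds: the barrier in electronic energy above the separated molecules at ωB97M-V/def2-TZVP//B3LYP-D3(BJ)/def2-SVP in the gas phase for the methyl member, 14.4 kcal/mol, is lower than that for the phenyl member, 15.7 kcal/mol. The blind forecast of 2.0 kcal/mol for the gap by which the methyl member would lie below the other, both barriers taken in electronic energy above the separated molecules at ωB97M-V/def2-TZVP//B3LYP-D3(BJ)/def2-SVP in the gas phase, came out 0.7 kcal/mol too large, which counts as a hit. In the calculation, the barrier in electronic energy above the separated molecules at ωB97M-V/def2-TZVP//B3LYP-D3(BJ)/def2-SVP in the gas phase of the methyl member lies 1.3 kcal/mol below that of the phenyl member. For comparison, the barrier in electronic energy above the separated molecules at B3LYP-D3(BJ)/def2-SVP in the gas phase for the phenyl member, 12.5 kcal/mol, is higher than that for the methyl member, 11.4 kcal/mol. At the end of the step, the reaction energy in electronic energy between the separate, relaxed molecules of the two sides at ωB97M-V/def2-TZVP//B3LYP-D3(BJ)/def2-SVP in the gas phase for the methyl member, -58.5 kcal/mol, is lower than that for the phenyl member, -53.2 kcal/mol.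

Now look inside the two transition states. By bond order is meant the Wiberg bond order in the IAO basis, at B3LYP-D3(BJ)/def2-SVP. The group sits on C1. The bond to ask about now is C1-C9. The methyl member's transition state shows lengths of 2.23 Å for C1-C9 and 2.40 Å for N5-C6 at the transition state of the methyl member. The phenyl member's transition state shows lengths of 2.23 Å for C1-C9 and 2.32 Å for N5-C6 at the transition state of the phenyl member. The two members are about the same in the C1-C9 distance, the share of its change in bond order that C1-C9 has made and the share of its change in bond order that N5-C6 has made, all at the transition state. The transition state is early in both members. Turning to N5-C6, the other new bond, N5-C6 at the transition state of the methyl member, 2.40 Å, is longer than that bond at the transition state of the phenyl member, 2.32 Å.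

Which N5-C6 distance goes with the lower barrier in this pair?

In this pair the lower barrier in electronic energy above the separated molecules at ωB97M-V/def2-TZVP//B3LYP-D3(BJ)/def2-SVP in the gas phase goes with the longer N5-C6 distance at the transition state.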